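`C[C:9](=[O:1])[C:8](c1ccccn1)=[C:10]=[O:5].[CH:4]#[CH:3]`

One position changes in this series: the group on C8. Eleven groups are tried there: 2-pyridyl, dimethoxymethyl, difluoromethyl, 4-pyridyl, isobutyl, oxazol-2-yl, cyclopentyl, isopropyl, ethyl, 2-furyl and trifluoromethyl. I take the 2-pyridyl member as the drawing to work from: `C[C:9](=[O:1])[C:8](c1ccccn1)=[C:10]=[O:5].[CH:4]#[CH:3]>>C[c:9]1[o:1][cH:4][cH:3][c:10](=[O:5])[c:8]1-c1ccccn1`.

Every member has the same reacting core. C8 stands between C9, which carries a methyl group and O1, and C10, which carries O5. The other reactant, `[CH:4]#[CH:3]`, brings in C3 and C4. O1-C4 forms and C10-C3 forms, and these are the two new bonds. The new ring in the product `Cc1occc(=O)c1-c1ccccn1` has six atoms, one of them oxygen.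

The varied group sits on C8, and C8 takes neither new bond. It is a direct neighbour of C10, one end of C10-C3, and of C9, the carbon that bears O1.

Sorted as drawn, the groups fall into four sets. Ethyl, isobutyl, isopropyl and cyclopentyl are plain carbon groups. Difluoromethyl and trifluoromethyl carry fluorine on the carbon attached to the core. Dimethoxymethyl carries two oxygens on that carbon. The 2-pyridyl, 4-pyridyl, oxazol-2-yl and 2-furyl groups are attached through a carbon of a five- or six-membered ring that contains nitrogen, oxygen or both. Among these rings, 2-pyridyl has nitrogen beside the attachment carbon, 2-furyl has oxygen there, oxazol-2-yl has one of each, and 4-pyridyl has nitrogen across the ring.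

Three things are open when I look at this drawing. How high is the climb with each group? Does the reaction energy move along with it? And what does the transition state look like across the sets?

Throughout, energies are given in electronic energy at ωB97M-V/def2-TZVP//B3LYP-D3(BJ)/def2-SVP in the gas phase, unless something else is named, and a barrier is counted from the separated molecules.

I start with the member drawn above: the barrier in electronic energy above the separated molecules at ωB97M-V/def2-TZVP//B3LYP-D3(BJ)/def2-SVP in the gas phase for the dimethoxymethyl member, 24.9 kcal/mol, is lower than that for the 2-pyridyl member, 26.4 kcal/mol. Now a ring group and a plain carbon group side by side: the barrier in electronic energy above the separated molecules at ωB97M-V/def2-TZVP//B3LYP-D3(BJ)/def2-SVP in the gas phase for the cyclopentyl member, 25.1 kcal/mol, is higher than that for the oxazol-2-yl member, 22.4 kcal/mol. Another such pair comes next: the barrier in electronic energy above the separated molecules at ωB97M-V/def2-TZVP//B3LYP-D3(BJ)/def2-SVP in the gas phase for the 4-pyridyl member, 23.1 kcal/mol, is lower than that for the isobutyl member, 24.6 kcal/mol. Inside the plain carbon set, the barrier in electronic energy above the separated molecules at ωB97M-V/def2-TZVP//B3LYP-D3(BJ)/def2-SVP in the gas phase for the isopropyl member, 25.6 kcal/mol, and that for the ethyl member, 25.0 kcal/mol, are about the same. Across the ring set and the fluorine set, the barrier in electronic energy above the separated molecules at ωB97M-V/def2-TZVP//B3LYP-D3(BJ)/def2-SVP in the gas phase for the 2-furyl member, 23.3 kcal/mol, and that for the trifluoromethyl member, 22.4 kcal/mol, are about the same. That leaves a 21.8 kcal/mol barrier in electronic energy above the separated molecules at ωB97M-V/def2-TZVP//B3LYP-D3(BJ)/def2-SVP in the gas phase for the difluoromethyl member. The eleven groups cover a range of 4.6 kcal/mol between the lowest and the highest value of the barrier in electronic energy above the separated molecules at ωB97M-V/def2-TZVP//B3LYP-D3(BJ)/def2-SVP in the gas phase in the series.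

Now the reaction energies, with one group from each set. The plain carbon set is represented by a reaction energy for the ethyl member of -59.3 kcal/mol in electronic energy between the separate, relaxed molecules of the two sides at ωB97M-V/def2-TZVP//B3LYP-D3(BJ)/def2-SVP in the gas phase. From the fluorine set comes a reaction energy for the trifluoromethyl member of -56.4 kcal/mol in electronic energy between the separate, relaxed molecules of the two sides at ωB97M-V/def2-TZVP//B3LYP-D3(BJ)/def2-SVP in the gas phase. The drawn ring group has a reaction energy for the 2-pyridyl member of -56.0 kcal/mol in electronic energy between the separate, relaxed molecules of the two sides at ωB97M-V/def2-TZVP//B3LYP-D3(BJ)/def2-SVP in the gas phase. The set of one has a reaction energy for the dimethoxymethyl member of -58.0 kcal/mol in electronic energy between the separate, relaxed molecules of the two sides at ωB97M-V/def2-TZVP//B3LYP-D3(BJ)/def2-SVP in the gas phase.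

Does the reaction energy go along with the barrier here?

Among the eleven members, in fifteen of the twenty-two pairs that differ in both, the lower barrier in electronic energy above the separated molecules at ωB97M-V/def2-TZVP//B3LYP-D3(BJ)/def2-SVP in the gas phase goes with the lower reaction energy between the separate, relaxed molecules of the two sides, in the other seven with the higher: the two do not go one way together; in fourteen further pairs the barrier differs though the reaction energy does not.

Next come the two new bonds at the transition state. Bond orders are Wiberg bond orders in the IAO basis, at B3LYP-D3(BJ)/def2-SVP. In the calculation, the transition state is early in all eleven members.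

How far apart are the reacting atoms in the drawn member? Its optimised structure has 2.19 Å for O1-C4 and 2.06 Å for C10-C3 at the transition state of the 2-pyridyl member. O1-C4 has covered 16% of the way to its product bond order, and C10-C3 has covered 32% of the way to its product bond order. Put as a plain comparison, C10-C3 is further along than O1-C4 at the transition state of the 2-pyridyl member.

What do the other sets look like? The dimethoxymethyl member has 2.11 Å for O1-C4 and 2.08 Å for C10-C3 at the transition state of the dimethoxymethyl member. On O1-C4 in that member, O1-C4 has covered 20% of the way to its product bond order. The ethyl member, from the plain carbon set, has 2.18 Å for O1-C4 and 2.08 Å for C10-C3 at the transition state of the ethyl member. The fluorine set gives a further case: O1-C4 has covered 15% of the way to its product bond order at the transition state of the difluoromethyl member, and C10-C3 has covered 31% of the way to its product bond order. For that member, C10-C3 is further along than O1-C4 at the transition state of the difluoromethyl member.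

Which new bond has come the further way in the two rings with oxygen beside the attachment carbon? At the transition state of the oxazol-2-yl member, C10-C3 is further along than O1-C4, and C10-C3 is further along than O1-C4 at the transition state of the 2-furyl member.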